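`CC[C@@:7]1(c2ccccc2OC)[CH2:4][C:6](=O)[O:3]1>>CC[C:7](c1ccccc1OC)=[O:3].O=[C:6]=[CH2:4]`

`CC[C@@:7]1(CC(=O)OC)[CH2:4][C:6](=O)[O:3]1>>CC[C:7](CC(=O)OC)=[O:3].O=[C:6]=[CH2:4]`

As drawn, from left to right, either reaction is a [2+2] cycloreversion of a beta-lactone to a ketene and a carbonyl compound.

Common to the 2-methoxyphenyl member and the (methoxycarbonyl)methyl member is a saturated four-membered lactone ring of three carbons and one oxygen, with a carbonyl oxygen outside the ring. Within that ring, O3 joins the carbonyl carbon C6 to the quaternary carbon C7, and the methylene carbon C4 joins C6 to C7 from the other side. C7 is a stereocentre and carries an ethyl group in both members. In each reaction the bonds C4-C7 and O3-C6 break, and no bond forms between atoms that were previously unconnected. C4-C6 rises to a double bond, and C7-O3 rises to a double bond. The ring thereby comes apart into two fragments: C4 and C6, with the carbonyl oxygen, make up ketene in both members, and C7 and O3 make up a ketone carbonyl.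

The one group that differs is the second substituent on C7, and so it sits directly on an atom of the breaking C4-C7 bond. In the 2-methoxyphenyl member it is a benzene ring bonded to C7 through a ring carbon, with a methoxy group on the neighbouring ring position. In the (methoxycarbonyl)methyl member it is a methylene unit bonded to C7 and bearing a methyl ester. The ketone from the 2-methoxyphenyl member carries an ethyl group and the 2-methoxyphenyl group. The ketone from the (methoxycarbonyl)methyl member carries an ethyl group and the (methoxycarbonyl)methyl group, which makes it a beta-keto ester.

No structure is optimised anew for either level: the geometries are those of B3LYP-D3(BJ)/def2-SVP; a barrier means, for both members, the height above the reactant at its lowest located minimum; no lower barrier is named where the two lie within 1.0 kcal/mol; the barriers are told in electronic energy, in the gas phase.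

At M06-2X/def2-TZVP the barrier is 54.7 kcal/mol for the 2-methoxyphenyl member and 56.3 kcal/mol for the (methoxycarbonyl)methyl member; the gap is 1.6 kcal/mol, and the lower barrier is the 2-methoxyphenyl member's.

At ωB97M-V/def2-TZVP, the 2-methoxyphenyl member has a barrier of 56.2 kcal/mol and the (methoxycarbonyl)methyl member one of 56.5 kcal/mol: the two lie 0.3 kcal/mol apart, too close to call.

Set against M06-2X/def2-TZVP, ωB97M-V/def2-TZVP moves the 2-methoxyphenyl member's barrier by +1.5 kcal/mol and the (methoxycarbonyl)methyl member's by +0.2 kcal/mol; taken as the (methoxycarbonyl)methyl member's barrier less the 2-methoxyphenyl member's, the gap is +1.6 kcal/mol at M06-2X/def2-TZVP and +0.3 kcal/mol at ωB97M-V/def2-TZVP, a move of 1.3 kcal/mol.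

Across 170 counted pairs of 138 reactions in this class, the sizes of the moves have these medians: 0.6 kcal/mol for a barrier, 0.5 kcal/mol for a gap; for eight of ten gaps the move is 0.9 kcal/mol or less; among the 134 pairs with a called gap at M06-2X/def2-TZVP the order is the same at ωB97M-V/def2-TZVP for 115, the other way round for none and too close to call for 19; the count holds this pair too.

Should a further pair of this class come up, carry the gap over from M06-2X/def2-TZVP to ωB97M-V/def2-TZVP unchanged and allow 0.9 kcal/mol, which covers eight cases of ten; against a gap's 0.5 kcal/mol, a barrier's own median move is 0.6 kcal/mol: more, but not twice as much; what is counted is how the change of level carries through a pair, not the error of either level.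

Here the gap moves by 1.3 kcal/mol and so lies beyond the 0.9 kcal/mol that eight of ten keep; the order of the two is called at M06-2X/def2-TZVP and too close to call at ωB97M-V/def2-TZVP.

How often such an estimate holds was counted on some computed cases of the class; for further cases it may hold less often.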